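Notes to self, groups first, read off the drawing: `COC(=O)[C@:5]12[C@H](SC)[C@@H](C)[C@H:6]([CH:9]=[CH:1]1)[O:4][C:2]2=O>>COC(=O)[C:5]1=[CH:1][CH:9]=[CH:6][C@H](C)[C@H]1SC.O=[C:2]=[O:4]`. C5 is a quaternary carbon: it carries a methyl ester and is bonded to C1, to the carbonyl carbon C2 and to a ring carbon bearing a methylsulfanyl group. That ring carbon is joined to a neighbouring ring carbon bearing a methyl group, and this one is bonded to C6. C6 holds one hydrogen and is bonded to the ring oxygen O4 and to C9. C9 and C1 are the two alkene carbons of the reactant, each with one hydrogen. O4 is bonded to C2, which makes C2 the carbonyl carbon of a ring ester.

One molecule goes to two in this step. C5-C2 breaks and C6-O4 breaks, and C2 leaves with both its oxygens as carbon dioxide, in which O4-C2 rises to a double bond. On the side of the ring, C5-C1 rises to a double bond, with C5 still carrying the methyl ester. C9-C6 rises to a double bond as well, and C1-C9 drops to a single bond, so the carbon ring now holds a diene. That all-carbon ring has six atoms.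

42 reactions that we have computed ourselves make up a card (a summary in numbers, counted over reactions of one class) of this reaction's class: each is, as drawn, a retro-Diels-Alder loss of carbon dioxide from the bicyclic adduct of a 2-pyrone and an alkene; all of them start from the adduct of a 2-pyrone and an (E)-1,2-disubstituted alkene. All energies here are electronic, at ωB97M-V/def2-TZVP//B3LYP-D3(BJ)/def2-SVP in the gas phase, and a barrier is measured from the minimum at the reactant end of the path. From 35.5 kcal/mol to 39.2 kcal/mol run the middle eight tenths of the card's barriers; the median of all is 38.3 kcal/mol. Tried on its own members, each left out in turn, the median of the others misses the calculated barrier by 1.2 kcal/mol on the mean; 76% of these estimates lie within two kcal/mol. The estimate for this reaction is 38.3 kcal/mol: the median of the members beside it. The calculation on this reaction itself puts the barrier at 36.4 kcal/mol. This barrier lies inside the span in which eight of ten of the card's barriers lie. By 1.9 kcal/mol the estimate is too high: a miss larger than the card's mean error, 1.2 kcal/mol. At the saddle point, eight of ten of the card's reactions show C5-C2 at 1.77 Å to 1.89 Å; estimate 1.79 Å, calculation 1.86 Å; eight of ten of the card's reactions show C6-O4 at 2.08 Å to 2.22 Å; estimate 2.18 Å, calculation 2.12 Å.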